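`C/[N:6]=[N+:9](\C)[N-:4]C(=O)C(F)(F)F.CC(=O)O[CH:8]=[CH2:7]`

Four bonds are in play, N6-C8, N4-C7, N6-N9 and C8-C7, and each of their atoms carries a label in the scheme: `C/[N:6]=[N+:9](\C)[N-:4]C(=O)C(F)(F)F.CC(=O)O[CH:8]=[CH2:7]>>CC(=O)O[C@@H:8]1[N:6](C)[N:9](C)[N:4](C(=O)C(F)(F)F)[CH2:7]1`. The step drawn here, read from left to right, is a 1,3-dipolar cycloaddition of an azimine to an alkene.

The left-hand molecule, `C/[N:6]=[N+:9](\C)[N-:4]C(=O)C(F)(F)F`, is an open chain of three nitrogens. N6 is an end nitrogen, with a methyl group on it and a double bond to N9. N9 is the middle nitrogen, and it bears another methyl group and the formal plus charge. N4 is the other end nitrogen, with the formal minus charge and a trifluoroacetyl group on it: a carbonyl carbon that carries the trifluoromethyl group. The partner, `[CH2:7]=[CH:8]OC(C)=O`, is vinyl acetate. Its double bond runs between C8 and C7. C8 is the inner carbon, with one hydrogen and the oxygen of the acetate group on it, and C7 is a methylene end with two hydrogens.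

Now the changes. The nitrogen with the methyl group at the end of the chain is the one that bonds to the carbon with the acetate group: N6-C8 forms. The nitrogen with the trifluoroacetyl group bonds to the methylene end: N4-C7 forms. In the same step, N6-N9 drops to a single bond and C8-C7 drops to a single bond. No bond is cut outright, and the two molecules become one.

The product, `CC(=O)O[C@H:8]1[CH2:7][N:4](C(=O)C(F)(F)F)[N:9](C)[N:6]1C`, holds a new five-membered ring of C8, N6, N9, N4 and C7, with its three nitrogens in a row and no formal charges as drawn. C8 keeps its hydrogen and acetate oxygen and is a new stereocentre, drawn with one configuration.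

Gas phase, electronic energies, barriers from the separated molecules; the geometries come from B3LYP-D3(BJ)/def2-SVP. The transition state computed for this step is the endo one. This step's barrier is 6.1 kcal/mol at B3LYP-D3(BJ)/def2-SVP and 14.8 kcal/mol at B3LYP-D3(BJ)/def2-TZVP: it moves by +8.7 kcal/mol. Its class, 154 steps computed alike, has a median of +6.4 kcal/mol for that change, with eight of ten from +4.5 kcal/mol to +7.8 kcal/mol: this step lies over the upper end of that span. The barrier at B3LYP-D3(BJ)/def2-SVP with the class's median added came within 1.9 kcal/mol of the barrier at B3LYP-D3(BJ)/def2-TZVP in eight of ten or more of these steps: allow for as much on a next step of the class. For this step the sum did not come within the allowance: 12.5 kcal/mol, 2.3 kcal/mol from its barrier at B3LYP-D3(BJ)/def2-TZVP.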